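What does this step make from its two molecules, and what should I carry from it to a further step of its kind?

Start from the drawing, `CC(=O)/[CH:7]=[N+:3](/C)[O-:2].COC[C:9]#[CH:5]>>COC[C:9]1=[CH:5][O:2][N:3](C)[C@H:7]1C(C)=O`, and from what sits at the reacting atoms: an acetyl group and a hydrogen on C7, a methyl group on N3, a methoxymethyl group on C9, a hydrogen on C5.

The step drawn here, read from left to right, is a 1,3-dipolar cycloaddition of a nitrone to an alkyne.

In the nitrone, C7 is double-bonded to N3; N3 bears the formal positive charge, and O2, bonded to N3, bears the formal negative charge. The alkyne is terminal: C9 and C5 share the triple bond, and one methylene carbon separates C9 from the ether oxygen. The right side holds one neutral molecule with a ring of five atoms, whose members are O2, N3, C7, C9 and C5. Two bonds form: C7-C9 joins the nitrone carbon to the inner alkyne carbon, and O2-C5 joins the nitrone oxygen to the terminal alkyne carbon. C7-N3 drops to a single bond, and C9-C5 is a double bond in the product. N3 and O2 carry no formal charge there, and C7 is a stereocentre.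

The energies are electronic, in the gas phase; a reaction energy is the difference between the separate, relaxed molecules of the two sides; one set of geometries, optimised at B3LYP-D3(BJ)/def2-SVP, serves both levels.

This step's reaction energy is -49.7 kcal/mol at B3LYP-D3(BJ)/def2-SVP and -41.6 kcal/mol at B3LYP-D3(BJ)/def2-TZVP: a shift of +8.1 kcal/mol.

In this class, with 416 steps counted, shifts run from +6.4 kcal/mol to +8.9 kcal/mol in eight cases of ten, with a median of +7.6 kcal/mol; among those counted, this step lies inside that span.

On a further step of the class, the estimate of the reaction energy at B3LYP-D3(BJ)/def2-TZVP is the value at B3LYP-D3(BJ)/def2-SVP plus 7.6 kcal/mol, with a margin of 1.3 kcal/mol (how far that span reaches from its median); such a margin covers the move from one level to the other and says nothing of the error left at the second.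

Worked on this step, -49.7 kcal/mol plus 7.6 kcal/mol makes -42.1 kcal/mol; the calculation at B3LYP-D3(BJ)/def2-TZVP has -41.6 kcal/mol; the two values lie 0.5 kcal/mol apart, inside the margin.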